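In `CN(C)C(=O)[CH:1]=[N+:9]=[N-:2].c1coc([C:3]#[CH:7])c1>>CN(C)C(=O)[C@H:1]1[N:9]=[N:2][C:3](c2ccco2)=[CH:7]1`, two bonds have to form, C1-C7 and N2-C3. No bond has to break outright: C1-N9 drops to a single bond, C7-C3 goes from a triple to a double bond, and N9-N2 is drawn double on both sides. As drawn, from left to right, this step is a 1,3-dipolar cycloaddition of a diazo compound to an alkyne. The diazo part of `CN(C)C(=O)[CH:1]=[N+:9]=[N-:2]` is the chain of C1, N9 and N2: C1 carries one hydrogen and the dimethylamide group, N9 is the formally positive centre, and N2 is the formally negative end. In `[CH:7]#[C:3]c1ccco1` the triple bond joins C3 to C7, with the furan ring on C3 and a hydrogen on C7. The new bonds tie the two ends of the chain to the two alkyne carbons, C1 to C7 and N2 to C3, so a ring closes. The product `CN(C)C(=O)[C@@H:1]1[CH:7]=[C:3](c2ccco2)[N:2]=[N:9]1` contains a five-membered ring with a nitrogen-nitrogen double bond and a carbon-carbon double bond. C3 keeps the furan ring and C1 the dimethylamide group. The structures leave open how high the barrier stands and where the transition state lies.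

What follows is electronic energy at B3LYP-D3(BJ)/def2-SVP in the gas phase, with each barrier counted from the complex of the two partners, wherever nothing else is named. By bond order is meant the Wiberg bond order in the IAO basis, by charge the IAO charge. What separates C1 from C7, and N2 from C3, on the climb? At 3% of the stretch of the path in which the bonds change, the electronic energy at B3LYP-D3(BJ)/def2-SVP in the gas phase is 14.3 kcal/mol above the complex of the two partners, with C1-C7 at 2.53 Å (bond order 0.08), N2-C3 at 2.69 Å (0.05). How high is the transition state? The calculation gives a barrier of 20.9 kcal/mol in electronic energy above the complex of the two partners at B3LYP-D3(BJ)/def2-SVP in the gas phase, beside a barrier of 22.5 kcal/mol in electronic energy above the complex of the two partners at ωB97M-V/def2-TZVP//B3LYP-D3(BJ)/def2-SVP in the gas phase. Where on the path does the transition state lie? 30% of the stretch of the path in which the bonds change lies before the transition state. Is that position early or late? Early or late is judged here by the bond orders: on average the two forming bonds have come 27% of their way at the transition state (early under 40%, late over 60%), which makes it early; the place on the way, in per cent of the stretch, is a second measure. At the transition state the reacting atoms form a ring of five atoms, and the arrangement is s-trans: the carbonyl group on C1 has its oxygen on the side of its bond to C1 away from the double bond C1-N9. The path has a single stage. Where do C1-C7 and N2-C3 stand beyond the transition state? At 75% of the stretch of the path in which the bonds change, the electronic energy at B3LYP-D3(BJ)/def2-SVP in the gas phase is 11.1 kcal/mol below the complex of the two partners, with C1-C7 at 1.59 Å (bond order 0.95), N2-C3 at 1.94 Å (0.73). The path goes on beyond the point at 75% of that stretch: the energy there is still 30.0 kcal/mol above the minimum at the product end of the path. The step has a reaction energy of -41.1 kcal/mol in electronic energy between the minima at the two ends of the path at B3LYP-D3(BJ)/def2-SVP in the gas phase.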